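`C/[CH:8]=[CH:5]/[CH2:6][S:2][C:7]#[N:1]`

N1-C8 has to form and S2-C6 has to break. Those are the only bonds made and lost outright between `C/[CH:8]=[CH:5]/[CH2:6][S:2][C:7]#[N:1]` and `C[C@@H:8]([CH:5]=[CH2:6])[N:1]=[C:7]=[S:2]`, yet four further bonds are drawn differently at the two ends. C7-S2 rises to a double bond. C6-C5 rises to a double bond. C5-C8 drops to a single bond. N1-C7, drawn triple in the reactant, is drawn double in the product. In the product, C8 carries the methyl group, N1 and C5, and the cyano carbon C7 stands between N1 and S2. At the transition state the reacting atoms form a ring of six atoms: N1, C7, S2, C6, C5 and C8.

What has to be known before anyone quotes a height for this step? How high is the saddle point? Measured from where? And by which method? A height needs its terms fixed, and here barriers are counted from the reactant at its lowest located minimum; unless something else is named they are given in electronic energy, in the gas phase, at ωB97M-V/def2-TZVP//B3LYP-D3(BJ)/def2-SVP. With those terms the calculation arrives at a barrier in electronic energy above the reactant at its lowest located minimum at ωB97M-V/def2-TZVP//B3LYP-D3(BJ)/def2-SVP in the gas phase that comes to 25.2 kcal/mol.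

The sceptic then asks about the starting point. The path leading away from the saddle point ends at a minimum of its own on the reactant side, and that structure offers a count as well. Measured from that end of the path, the same saddle point carries a barrier in electronic energy above the minimum at the reactant end of the path at ωB97M-V/def2-TZVP//B3LYP-D3(BJ)/def2-SVP in the gas phase that comes to 25.2 kcal/mol.

Next comes the method. The structures stay as they are, and only the energy is worked out anew. With the saddle point and the minima on both sides kept as optimised at B3LYP-D3(BJ)/def2-SVP, the barrier in electronic energy above the reactant at its lowest located minimum in the gas phase comes to 16.9 kcal/mol at B3LYP-D3(BJ)/def2-SVP, 17.9 kcal/mol at B3LYP-D3(BJ)/def2-TZVP, 23.6 kcal/mol at M06-2X/6-31G(d), 24.1 kcal/mol at ωB97X-D/6-311+G(d,p) and 25.2 kcal/mol at ωB97M-V/def2-TZVP. Each of these still has to be set against the level that produced the geometries, one comparison at a time. For the first comparison, set against B3LYP-D3(BJ)/def2-SVP, B3LYP-D3(BJ)/def2-TZVP//B3LYP-D3(BJ)/def2-SVP moves the barrier, counted from the reactant at its lowest located minimum, by 1.0 kcal/mol, which counts as about the same, both in electronic energy in the gas phase. For the second, set against B3LYP-D3(BJ)/def2-SVP, M06-2X/6-31G(d)//B3LYP-D3(BJ)/def2-SVP raises the barrier, counted from the reactant at its lowest located minimum, by 6.7 kcal/mol, both in electronic energy in the gas phase. For the third, set against B3LYP-D3(BJ)/def2-SVP, ωB97X-D/6-311+G(d,p)//B3LYP-D3(BJ)/def2-SVP raises the barrier, counted from the reactant at its lowest located minimum, by 7.3 kcal/mol, both in electronic energy in the gas phase.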